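`C[C:4]1=[CH:2][C:7](=O)[C@:3]1(C)c1ccoc1`

Methyl groups sit on C3 and C4. C3 also bears a furan ring, attached through a ring carbon that has no bond to the furan oxygen. C2 carries one hydrogen, and C7 is a carbonyl carbon: `C[C:4]1=[CH:2][C:7](=O)[C@:3]1(C)c1ccoc1>>C/[C:4]([CH:2]=[C:7]=O)=[C:3](/C)c1ccoc1`.

The step drawn here, read from left to right, is an electrocyclic ring opening of a cyclobutenone to a vinylketene.

What is the molecule on the left? It is a four-membered carbocycle with a ketone and one double bond in the ring. The ring runs C4, C2, C7, C3 and back to C4, with the double bond between C4 and C2. C3 bears no hydrogen and is a stereocentre, drawn with one configuration.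

What is the molecule on the right? It is an open chain running C3, C4, C2, C7, with the oxygen at its end on C7. The ketene unit is C2, C7 and that oxygen, and C3 is now an alkene carbon. The drawing places the two methyl groups on opposite sides of the double bond between C3 and C4.

Which bonds change? C7-C3 breaks, and no new pair of atoms is joined. C7-C2 rises to a double bond. C4-C3 rises to a double bond. C2-C4 drops to a single bond.

The energies are electronic, in the gas phase; a reaction energy is the difference between the minima at the two ends of the path; one set of geometries, optimised at B3LYP-D3(BJ)/def2-SVP, serves both levels.

At M06-2X/def2-TZVP this step's reaction energy is 0.1 kcal/mol; at ωB97M-V/def2-TZVP it is 3.3 kcal/mol: the reaction energy shifts by +3.2 kcal/mol.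

Over 127 counted steps of this class, shifts run from +2.1 kcal/mol to +3.4 kcal/mol in eight cases of ten, with a median of +2.6 kcal/mol; among those counted, this step lies inside that span.

For a further step in this class, the class's rule gives its reaction energy at ωB97M-V/def2-TZVP as the one at M06-2X/def2-TZVP plus 2.6 kcal/mol, allowing 0.8 kcal/mol, that span's farthest reach from its median; the margin is on the shift between the two levels alone, not on how accurate either level is.

For this step the rule yields 0.1 kcal/mol plus 2.6 kcal/mol, that is 2.7 kcal/mol; the calculation at ωB97M-V/def2-TZVP has 3.3 kcal/mol, 0.6 kcal/mol away, inside the margin.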